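Start with what the drawing shows. Partner A is `C[Si](C)(C)[CH:9]=[N+:7]=[N-:3]`, which bears N3, N7 and C9, and partner B is `[CH2:6]=[CH:5]COC`, which bears C5 and C6. In `C[Si](C)(C)[CH:9]=[N+:7]=[N-:3]` the carbon C9 carries a trimethylsilyl group and one hydrogen, and it is joined to N7, which is joined to the terminal N3. In `COC[CH:5]=[CH2:6]` the alkene carbon C6 is a plain methylene end, while C5 carries the methoxymethyl group. The product `COC[C@H:5]1[N:3]=[N:7][C@H:9]([Si](C)(C)C)[CH2:6]1` is a five-membered ring. To get there, C9-C6 forms and N3-C5 forms. The silyl carbon goes to the unsubstituted alkene carbon, and the terminal nitrogen goes to the substituted one.

Next, what one would guess from the structures alone. The forecaster reasoned that the alkene has no conjugating acceptor group, so the addition should not be fast. The forecaster thought that the silyl group would stabilise the diazo partner somewhat, and that counting from the complex would add to the climb. For the geometry, the forecaster pictured the diazo carbon as the nucleophilic terminus attacking the open methylene end, so the carbon-carbon contact was expected to be the tighter one. The nitrogen-carbon contact was expected to be clearly longer, because the forecaster judged that terminus the weaker nucleophile and its target the more substituted carbon. From those distances the forecaster concluded that the carbon-carbon bond would be further along.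

Now the saddle point itself, where the reacting atoms form a ring of five atoms. The optimised structure has C9-C6 at 2.21 Å and N3-C5 at 2.24 Å at the transition state. On the carbon-carbon distance, the forecast of 2.22 Å for C9-C6 was 0.01 Å too long, which counts as a hit. The forecast of 2.50 Å for N3-C5 was 0.26 Å too long.

How far have the new bonds come? A note on definitions: charges are IAO charges and bond orders are Wiberg bond orders in the IAO basis, at B3LYP-D3(BJ)/def2-SVP. By that count, C9-C6 has covered 39% of the way to its product bond order at the transition state, and N3-C5 has covered 32% of the way to its product bond order. The blind forecast that C9-C6 would be further along than N3-C5 at the transition state has the numbers leaning in its favour: they put C9-C6 ahead, though not by enough on every measure for a firm call. As for position along the path, this is an early transition state.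

Which partner pays for reaching this shape? In the calculation, the electronic distortion energy of partner A at B3LYP-D3(BJ)/def2-SVP in the gas phase, 21.2 kcal/mol, is larger than that of partner B, 8.3 kcal/mol.

Finally the height. Convention to remember: what follows is electronic energy at ωB97X-D/def2-TZVP on geometries from B3LYP-D3(BJ)/def2-SVP in the gas phase wherever nothing else is named, with each barrier counted from the complex of the two partners. The climb comes out as a barrier of 22.1 kcal/mol in electronic energy above the complex of the two partners at ωB97X-D/def2-TZVP//B3LYP-D3(BJ)/def2-SVP in the gas phase. Against that number, the blind forecast of 18.0 kcal/mol for the barrier in electronic energy above the complex of the two partners at ωB97X-D/def2-TZVP//B3LYP-D3(BJ)/def2-SVP in the gas phase was 4.1 kcal/mol too low.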